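Notes for later, reading the reacting atoms off the drawing. In the alkyne `Fc1c(F)c(F)c([C:1]#[CH:3])c(F)c1F`, C1 carries a pentafluorophenyl ring and C3 carries a single hydrogen. That ring has fluorine on all five of its other carbons, including both carbons next to the one bonded to C1. In the sulfine `[CH2:5]=[S+:4][O-:9]`, C5 is a methylene end with two hydrogens, S4 stands between C5 and O9, and the drawing puts a formal positive charge on S4 and a formal negative charge on O9. The whole step as drawn: `[CH2:5]=[S+:4][O-:9].Fc1c(F)c(F)c([C:1]#[CH:3])c(F)c1F>>Fc1c(F)c(F)c([C:1]2=[CH:3][CH2:5][S:4][O:9]2)c(F)c1F`. As drawn, from left to right, this step is a 1,3-dipolar cycloaddition of a sulfine (a thiocarbonyl oxide) to an alkyne.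

The sulfine supplies three ring atoms in a row, C5, S4 and O9, and the alkyne supplies two, C3 and C1. Two bonds form: C5-C3 joins the methylene end to the hydrogen-bearing alkyne carbon, and O9-C1 joins the oxygen to the aryl-bearing alkyne carbon. C5-S4 drops to a single bond, and C3-C1 drops to a double bond. The product `Fc1c(F)c(F)c([C:1]2=[CH:3][CH2:5][S:4][O:9]2)c(F)c1F` is a neutral molecule with a five-membered ring in which sulfur and oxygen are neighbours. Neither S4 nor O9 has a formal charge in it. C1 is now an alkene carbon with the oxygen and the pentafluorophenyl ring as its substituents, and C3 is the alkene carbon attached to the ring methylene.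

Electronic energies in the gas phase are used throughout; a reaction energy is the difference between the separate, relaxed molecules of the two sides; both levels are run on one set of geometries, from B3LYP-D3(BJ)/def2-SVP. For this step the calculation gives a reaction energy of -64.2 kcal/mol at B3LYP-D3(BJ)/def2-SVP and of -45.2 kcal/mol at B3LYP-D3(BJ)/def2-TZVP: the reaction energy shifts by +19.0 kcal/mol. Within the class, over 679 counted steps, the same change of level shifts the reaction energy by +19.0 kcal/mol in the median, by +17.7 kcal/mol to +20.7 kcal/mol in eight of ten; among those counted, this step lies inside that span. With a further step of this class in hand, the class's rule gives its reaction energy at B3LYP-D3(BJ)/def2-TZVP as the one at B3LYP-D3(BJ)/def2-SVP plus 19.0 kcal/mol, allowing 1.7 kcal/mol, as far as that span reaches from the median; what the margin covers is the shift's spread among the counted steps, not the error of either level. On this step -64.2 kcal/mol plus 19.0 kcal/mol gives -45.2 kcal/mol, which is the value computed at B3LYP-D3(BJ)/def2-TZVP to the tenth.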